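The bonds to be made and broken can be read off `Brc1ccc(/[CH:8]=[CH:1]/[CH2:6][B:3]2OCCO2)cc1>>Brc1ccc([C@H:8]([CH:1]=[CH2:6])[B:3]2OCCO2)cc1`: B3-C8 forms and B3-C6 breaks. As drawn, from left to right, this step is a 1,3-borotropic shift of an allylboron compound.

What does the starting molecule consist of? A benzene ring carries a bromine atom and, at the opposite ring position, the three-carbon chain C8, C1, C6. C8 is joined directly to the benzene ring and bears one hydrogen. C8 and C1 share a double bond, drawn trans, with the benzene ring on C8 and C6 on C1 at opposite sides. C1 bears one hydrogen. C6 is a methylene carbon, and it holds B3. The reactant has no stereocentre.

What stands on boron? B3 has three neighbours as drawn: C6 and two oxygen atoms. Those two oxygens belong to a five-membered ring made up of B3, both oxygens and two methylene carbons. This ring has none of the bonds that change.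

How far apart are B3 and C8 in the reactant? Two carbons, C6 and C1, stand between them as drawn.

Which other bonds change? Two bonds of the chain do: C6-C1 rises to a double bond and C1-C8 drops to a single bond. Each of C8, C1 and C6 keeps its hydrogens, and no atom enters or leaves, so the two drawn molecules are isomers.

What is new in the product? C8 now bears B3, the benzene ring, C1 and one hydrogen. These are four different groups, and the drawing gives this new stereocentre one configuration. C6 is now a terminal methylene carbon, double-bonded to C1.

Counted from the reactant at its lowest located minimum; in this class one molecule passes through the saddle point; all at B3LYP-D3(BJ)/def2-SVP, geometries and harmonic frequencies too, as an ideal gas at 298.15 K and 1 atm. Added here are the changes in zero-point energy and thermal enthalpy and the entropy term, which is minus the temperature times the change in entropy. In electronic energy 42.0 kcal/mol, in free energy 44.1 kcal/mol: this reaction's correction comes to +2.1 kcal/mol. By itself the entropy term is +3.8 kcal/mol: on one molecule's way to the saddle point, translation and nearly all rotation stay as they were. 131 reactions of the class are counted: their median correction is +2.8 kcal/mol, and four of five run from +1.4 kcal/mol to +4.1 kcal/mol; here it lies inside that range. A margin of 1.4 kcal/mol around the electronic barrier plus 2.8 kcal/mol took in at least four in five of these reactions: keep it for a further reaction. Here: 44.8 kcal/mol by the sum, 44.1 kcal/mol by the calculation: 0.7 kcal/mol apart, inside the margin.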